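`[H]/N=[CH:3]/[CH2:8][NH2:1].[H]/[N:2]=[CH:6]/NC`

The imine carbon C3 of `[H]/N=[CH:3]/[CH2:8][NH2:1]` carries the methylene carbon C8, and C8 carries the amino nitrogen N1 with its hydrogen H1. The second molecule, `[H]/[N:2]=[CH:6]/NC`, has carbon C6 doubly bonded to N2, and C6 also bears a methylamino group. The reaction as drawn is `[H]/N=[CH:3]/[CH2:8][NH2:1].[H]/[N:2]=[CH:6]/NC>>[NH:1]=[CH2:8].[H]/N=[CH:3]/[CH:6](NC)[NH2:2]`. Two bonds form, C6-C3 and N2-H1, and two break, C8-C3 and N1-H1. Along with these, C8-N1 rises to a double bond and C6-N2 drops to a single bond. C3 passes from C8 to C6, and H1 passes from N1 to N2. The reacting atoms C6, C3, C8, N1, H1 and N2 form a ring of six atoms at the transition state.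

From the structures one would expect a costly step, since a carbon-carbon bond would have to break and another would have to form through that ring. The forecaster mistakenly reasoned that H1 would be fairly acidic toward the basic N2, though an alkylamine N-H is only very weakly acidic. It expected N2-H1 to be largely formed at a stage when N1-H1 would still be only stretched. The forecaster concluded that the path would run in two stages, a proton shift and then the carbon exchange. The transition state was expected near the middle of the path, with a carbon-carbon bond nearly broken there.

What follows is electronic energy at B3LYP-D3(BJ)/def2-SVP in the gas phase wherever nothing else is named, with each barrier counted from the complex of the two partners. Charges are IAO charges and bond orders are Wiberg bond orders in the IAO basis. Around C3 and H1, 2% into the stretch of the path in which the bonds change, the electronic energy at B3LYP-D3(BJ)/def2-SVP in the gas phase stands at 20.5 kcal/mol above the complex of the two partners; C6-C3 is 2.51 Å long (bond order 0.03), N2-H1 is 1.71 Å long (0.12), C8-C3 is 1.60 Å long (0.95), N1-H1 is 1.04 Å long (0.80).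

Where does the transition state lie? The transition state comes at 53% of the stretch of the path in which the bonds change. The blind forecast that the transition state would be central does not hold: judged by how far the bond changes have come, the transition state is late. The climb to it comes to a 66.4 kcal/mol barrier in electronic energy above the complex of the two partners at B3LYP-D3(BJ)/def2-SVP in the gas phase. Beside it stands a 73.4 kcal/mol barrier in electronic energy above the complex of the two partners at ωB97M-V/def2-TZVP//B3LYP-D3(BJ)/def2-SVP in the gas phase. On the height of the climb, the blind forecast of 38.0 kcal/mol for the barrier in electronic energy above the complex of the two partners at B3LYP-D3(BJ)/def2-SVP in the gas phase was 28.4 kcal/mol too low.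

Do the bonds change together or one after the other? Along the path C6-C3 lags behind N2-H1. N2-H1 reaches half of its change at 29% of the stretch of the path in which the bonds change, N1-H1 reaches half of its change at 29% of that stretch, and C6-C3 reaches half of its change at 65% of that stretch. For the hydrogen shift, the blind forecast that N2-H1 would change before N1-H1 along the path does not hold: along the path N1-H1 and N2-H1 change together. The forecast that the path would run in two stages does not hold: along the path the bonds change in one stage.

C8-C3 and N1-H1 are the bonds to watch next. For these two, 51% into the stretch of the path in which the bonds change, the electronic energy at B3LYP-D3(BJ)/def2-SVP in the gas phase stands at 66.4 kcal/mol above the complex of the two partners; C6-C3 is 2.20 Å long (bond order 0.31), N2-H1 is 1.07 Å long (0.74), C8-C3 is 2.03 Å long (0.44), N1-H1 is 1.71 Å long (0.16). The point at 51% of that stretch is not the path's end: its energy stands 47.0 kcal/mol above the minimum at the product end of the path. The calculation gives a reaction energy in electronic energy between the minima at the two ends of the path at B3LYP-D3(BJ)/def2-SVP in the gas phase that comes to 19.4 kcal/mol.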